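`C[C:8]1=[C:6](c2ccccn2)[N:7](C)[C:4](=[O:5])[C:2]1=O`

The bonds that have to break are N7-C4 and C4-C2, and both end at the same atom, C4, in the reaction `C[C:8]1=[C:6](c2ccccn2)[N:7](C)[C:4](=[O:5])[C:2]1=O>>C[C:8](/[C:6](c1ccccn1)=[N:7]/C)=[C:2]=O.[C-:4]#[O+:5]`. As drawn, from left to right, this step is a loss of carbon monoxide from a pyrrole-2,3-dione to an imidoylketene.

The reactant holds a five-membered ring of four carbons and one nitrogen. Around that ring the atoms run C2, C4, N7, C6, C8 and back to C2. C2 and C4 are both carbonyl carbons and are bonded directly to each other: C4 carries O5, and C2 carries an oxygen that has no label. N7 bears a methyl group and links C4 to C6, and N7, C4 and O5 belong to an amide group. C6 and C8 share the one carbon-carbon double bond of the five-membered ring. C6 bears a pyridine ring, attached through the pyridine carbon next to the pyridine nitrogen. C8 bears a methyl group and is bonded to C2.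

Two bonds break, N7-C4 and C4-C2, and these are the two bonds that hold C4 in the ring. With both gone, C4 and O5 depart as carbon monoxide, drawn with a triple bond, a negative formal charge on C4 and a positive formal charge on O5. The four atoms left behind, N7, C6, C8 and C2, make an open chain. No bond forms between atoms that were apart in the reactant; the remaining four changes are changes of bond order. N7-C6 rises to a double bond. C8-C6 drops to a single bond. C2-C8 rises to a double bond. C2 keeps its oxygen and becomes the central carbon of the ketene unit, and C8 is its methyl-bearing end. That same C8 is now singly bonded to C6, the carbon of the imine unit. C6 still bears the pyridine ring, and N7 still bears its methyl group. The pyridine ring and both methyl groups pass through the step with their bonds as drawn in the reactant.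

At B3LYP-D3(BJ)/def2-SVP in the gas phase: electronic energies, counted from the minimum at the reactant end of the path; a bond's progress is the share made of its change in Wiberg bond order between the path's two ends. The barrier comes to 52.2 kcal/mol, the reaction energy to +43.0 kcal/mol. The saddle point has N7-C4 at 2.11 Å (bond order 0.31) and C4-C2 at 2.31 Å (bond order 0.22). The 49 steps of its class, computed alike, have a median of 75% for how far the two breaking bonds have come at the saddle point, and eight of ten lie between 71% and 78%; here it is 75% on the mean: this step lies inside that span. These steps split at their median reaction energy, +39.7 kcal/mol: the less uphill half has its saddle points at a median of 73%, the other half at 75%: in this class the bonds have come less far at the saddle points of the less uphill steps; this step is of the more uphill half. Three classes, computed alike and ordered by their median reaction energies, each with that median and, behind it, the median of how far the bonds have come at its saddle points: 273 steps of the kind a 1,3-dipolar cycloaddition of a nitrile imine to an alkene: -56.0 kcal/mol, 23%; 37 steps of the kind a transfer of two hydrogens from formic acid to an imine, drawn as one step: -17.3 kcal/mol, 50%; this step's own class, 49 steps: +39.7 kcal/mol, 75%. On the same geometries the more reliable ωB97M-V/def2-TZVP gives this step a reaction energy of +33.3 kcal/mol. At ωB97M-V/def2-TZVP the median reaction energy for this step's class would be about +31 kcal/mol in place of +39.7 kcal/mol.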